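`CC/[N:4]=[C:2](\C)[O:3][C:7](=O)C#N`

The carbon C7 carries a carbonyl oxygen and a cyano group, and it is bound to O3. O3 is bound to C2, which bears a methyl group and is joined by a double bond to N4, and N4 bears an ethyl group. In the reactant, then, C7 and N4 are linked only through O3 and C2. The step as drawn is `CC/[N:4]=[C:2](\C)[O:3][C:7](=O)C#N>>CC[N:4]([C:2](C)=[O:3])[C:7](=O)C#N`. As drawn, from left to right, this step is a Mumm rearrangement. In the drawing, N4-C7 forms and O3-C7 breaks, while C2-O3 rises to a double bond and C2-N4 drops to a single bond. On the product side, N4 carries the ethyl group, C2 and C7.

A forecaster working from these structures alone would ask about the barrier, the sequence of the two bonds and the shape of the path. The forecaster reasoned that the cyano group would make C7 an unusually good acceptor for the lone pair on N4, which should lower the barrier. The forecaster thought that the cyclic saddle point would work against this, and it judged the barrier from these two effects. It reasoned that N4 would reach C7 first and that a tetrahedral-like arrangement would build up at C7 before O3-C7 lengthened. The forecaster expected a single saddle point with two recognisable stages, attack and then departure. The transition state should sit roughly midway.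

In what follows, unless something else is named, an energy here is an electronic energy at B3LYP-D3(BJ)/def2-SVP in the gas phase and a barrier is counted from the minimum at the reactant end of the path. Likewise, by bond order is meant the Wiberg bond order in the IAO basis.

Where does the transition state lie? The transition state lies at 36% of the stretch of the path in which the bonds change. For N4-C7 and O3-C7 at this saddle point, once 36% of the stretch of the path in which the bonds change lies behind, the electronic energy at B3LYP-D3(BJ)/def2-SVP in the gas phase has come to 16.0 kcal/mol above the minimum at the reactant end of the path; N4-C7 measures 1.81 Å (bond order 0.48), O3-C7 measures 1.62 Å (0.60). The climb comes out as a barrier of 15.9 kcal/mol at ωB97M-V/def2-TZVP//B3LYP-D3(BJ)/def2-SVP in the gas phase, in electronic energy, above the minimum at the reactant end of the path. The optimised path itself shows a barrier of 16.0 kcal/mol at B3LYP-D3(BJ)/def2-SVP in the gas phase, in electronic energy, above the minimum at the reactant end of the path. The blind forecast of 27.0 kcal/mol for the barrier in electronic energy above the minimum at the reactant end of the path at B3LYP-D3(BJ)/def2-SVP in the gas phase turned out 11.0 kcal/mol too high. The blind forecast that the transition state would be central holds: early or late is judged here by the bond orders: on average the two forming and breaking bonds have come 42% of their way at the transition state (early under 40%, late over 60%), which makes it central; the place on the way, in per cent of the stretch, is a second measure.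

How do N4-C7 and O3-C7 change along the path? The blind forecast that N4-C7 would change before O3-C7 along the path does not hold: along the path O3-C7 and N4-C7 change together. N4-C7 is half changed at 39% of the stretch of the path in which the bonds change, and O3-C7 is half changed at 38% of that stretch. As for the form of the path, the blind forecast that the path would run in two stages does not hold: along the path the bonds change in one stage.

Turning to O3-C7 and N4-C7 once more, once 75% of the stretch of the path in which the bonds change lies behind, the electronic energy at B3LYP-D3(BJ)/def2-SVP in the gas phase has come to 7.9 kcal/mol below the minimum at the reactant end of the path; N4-C7 measures 1.44 Å (bond order 0.94), O3-C7 measures 2.52 Å (0.03). The path goes on beyond the point at 75% of that stretch: the energy there is still 12.1 kcal/mol above the minimum at the product end of the path. The calculation gives a reaction energy of -20.0 kcal/mol at B3LYP-D3(BJ)/def2-SVP in the gas phase, in electronic energy, between the minima at the two ends of the path.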